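Notes to self on a pair of hydroxyl shifts. Reading the drawn structures before anything else: in the isopropenyl member the reaction is `C=C(C)/[CH:2]=[C:1](/[OH:3])[NH2:7]>>C=C(C)[CH:2]([OH:3])[C-:1]=[NH2+:7]`, and in the vinyl member it is `C=C/[CH:2]=[C:1](/[OH:3])[NH2:7]>>C=C[CH:2]([OH:3])[C-:1]=[NH2+:7]`. C1 carries the hydroxyl oxygen O3 and the amino nitrogen N7, and it is double-bonded to C2. C2 carries one hydrogen and the group that varies. Between reactant and product C2-O3 forms and C1-O3 breaks. C1, C2 and O3 make up a ring of three atoms at the transition state. In the product C1 is drawn with a negative formal charge next to a positively charged N7.

What is changed: the alkenyl group on C2 has a methyl group on its inner carbon in `C=C(C)/[CH:2]=[C:1](\[NH2:7])[OH:3]` and a hydrogen there in `C=C/[CH:2]=[C:1](\[NH2:7])[OH:3]`. That inner carbon is bonded to C2, an atom that gains a bond. The methyl group itself is therefore next to a neighbour of a reacting atom, not on a reacting atom.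

The forecaster reasoned that a methyl group this remote could not act directly on either carbon-oxygen bond. It thought the isopropenyl group would donate slightly better into the reactant's diene, which should add a little to the barrier. It also expected the methyl group to push against the hydrogen on C2 and twist the outer alkene, which should take a little off the barrier. At the transition state the forecaster expected the isopropenyl group to stabilise the charge reorganisation at C2 slightly better, and that the twisting penalty would be relieved there. The forecaster concluded that the leftover gap should be too small to count as a difference.

Conventions before any energy: unless something else is named, an energy here is an electronic energy at B3LYP-D3/TZVP in the gas phase, and a barrier is counted from the reactant as the data set optimised it on its own. The energies are the RGD1 data set's own, at B3LYP-D3/TZVP; the set assigned each saddle point to its reaction with a trained classifier and reports no path followed from any of them at a DFT level; bond orders and charges are ours, at B3LYP-D3(BJ)/def2-SVP on the data set's geometries.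

For the effect of the methyl group the calculation gives this result: the barrier in electronic energy at B3LYP-D3/TZVP in the gas phase (above the reactant as the data set optimised it on its own) of the isopropenyl member lies 1.6 kcal/mol below that of the vinyl member. On which member sits where: the blind forecast that the two barriers would come out about the same does not hold: the barrier in electronic energy at B3LYP-D3/TZVP in the gas phase (above the reactant as the data set optimised it on its own) for the vinyl member, 86.6 kcal/mol, is higher than that for the isopropenyl member, 85.0 kcal/mol. On the size of the gap: the blind forecast of 0.6 kcal/mol for the gap between the two barriers in electronic energy at B3LYP-D3/TZVP in the gas phase (above the reactant as the data set optimised it on its own) came out 1.0 kcal/mol too small.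

Now the two saddle points side by side. What the bond orders and charges mean: the charges are IAO charges and the bond orders are of Wiberg's kind, in the IAO basis, at B3LYP-D3(BJ)/def2-SVP on the data set's geometries. The methyl group sits nearest C2, and the questions I put are about C2-O3, then C1-O3, then the charges on the three ring atoms. The calculation finds that the two members are about the same in the share of its change in bond order that C2-O3 has made, the share of its change in bond order that C1-O3 has made, the charge on C1, the charge on O3 and the charge on C2, all at the transition state. On position, the transition state is central in both members.

The remaining quantity is the energy of the product side, where the calculation finds that the reaction energy in electronic energy at B3LYP-D3/TZVP in the gas phase (between the molecules of the two sides, each as the data set optimised it on its own) for the vinyl member, 41.7 kcal/mol, is higher than that for the isopropenyl member, 38.6 kcal/mol.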